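The starting molecule is an amidine whose carbon carries an amino group, an imine nitrogen with one hydrogen, and a methylene group; that methylene leads on to the carbon of an oxime. In the product the oxime carbon sits on nitrogen and the methylene has become the end of a double bond. The whole change is `[H]/[N:5]=[C:1](\N)[CH2:4]/[CH:7]=N/O>>N[C:1]([NH:5]/[CH:7]=N/O)=[CH2:4]`. C7-N5 forms and C4-C7 breaks, through a ring of four reacting atoms.

Atom by atom, the IAO charge, at B3LYP-D3(BJ)/def2-SVP, in e at the reactant end of the path, then at the transition state, then at the product end: C7 0.02, 0.13, 0.10; C4 -0.27, -0.38, -0.45; C1 0.27, 0.29, 0.22; N5 -0.52, -0.30, -0.30.

C4 is the methylene carbon between the amidine carbon and the oxime carbon, and the largest shift toward negative charge among the labelled atoms on the way to the transition state is C4's: 0.11 e. N5 is the imine nitrogen of the amidine, the one that bears a single hydrogen, and on the way to the transition state N5 has become more positive by 0.22 e: the largest such shift among the labelled atoms. Most of the shift in charge on the labelled atoms is done by the transition state.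

Once more in the order reactant end of the path, transition state, product end, the bonds that change have these Wiberg orders (IAO basis, at B3LYP-D3(BJ)/def2-SVP): C7-N5 0.01, 0.77, 1.14; C4-C7 1.02, 0.70, 0.01; C4-C1 0.97, 1.09, 1.72; C1-N5 1.80, 1.46, 1.08.

C7 is the oxime carbon, the atom that changes its neighbour from carbon to nitrogen, and of the bonds that form or break, C7-N5, which forms, has come furthest at the transition state, 67% of its change in bond order, and C4-C7, which breaks, least, 32%. C4 and N5 each sit at the meeting point of two changing bonds. The Wiberg orders of an atom's own changing bonds, summed at the reactant end of the path, then at the transition state, then at the product end: C4 (C4-C7 and C4-C1): 1.99, 1.79, 1.73, with a value at the transition state that is neither its lowest nor its highest by as much as 0.10; N5 (C7-N5 and C1-N5): 1.81, 2.23, 2.22, with a value at the transition state that is neither its lowest nor its highest by as much as 0.10.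

For moving the oxime carbon from the methylene to the amidine nitrogen, the calculation gives a 65.9 kcal/mol barrier in electronic energy above the minimum at the reactant end of the path at ωB97M-V/def2-TZVP//B3LYP-D3(BJ)/def2-SVP in the gas phase.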